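Look first at the part that moves: the bond between a carbonyl carbon and the nitrogen beside it, where that nitrogen holds a hydrogen and an aromatic ring. You meet this bond twice today. The first drawing is `CN1CCN(c2cc[c:3]([C:2]([NH:1][c:4]3n[nH]c4cc(C(=O)N[C@H]5CCc6ccccc65)sc43)=[O:5])cc2)CC1`, molecule A, and its axis is C2-N1. The second is `Oc1cc(Oc2cc(C(F)(F)F)cc(C(F)(F)F)c2)c[cH:10][c:9]1[NH:8][C:12]([c:7]1c(F)cccc1Cl)=[O:13]`, molecule B, and its axis is C12-N8. Each shows a turn around the bond from carbon to nitrogen of an N-aryl amide. Before you read any figure, ask where it comes from. A neural network potential named OrbMol v2 produced the structures and energies.

Now read the drawings at the axis. In both, the carbonyl carbon bears an oxygen and an aromatic ring carbon, and the nitrogen bears a hydrogen and an aromatic ring carbon. That is the common frame. The neighbours themselves are different. In molecule A, C3 is a benzene ring carbon with a hydrogen on each ring carbon beside it, and C4 is a carbon of a pyrazole ring fused to a thiophene ring. In molecule B, C7 is a benzene ring carbon between a carbon holding fluorine and a carbon holding chlorine, and C9 is a benzene ring carbon with a hydroxy group on the ring carbon next door, while C10 on its other side holds a hydrogen. Is that all? These molecules differ in more than the groups beside the axis. You find a methylpiperazine ring on the far end of molecule A, with a second amide on the thiophene leading to an indane unit, and you find an aryl ether carrying trifluoromethyl groups on the far end of molecule B.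

Take molecule A first. At the outset C4 of molecule A stands on the side of O5, and at the finish H1 does. C2-N1 of molecule A moves from 1.37 Å through 1.45 Å at the top to 1.38 Å. What else moves? A turn about C3-C2 of molecule A comes with the motion, and a turn about N1-C4 of molecule A comes with the motion. What does the journey cost? Gas-phase electronic energy is meant, counted from the starting form. You climb to a saddle point 14.0 kcal/mol above the start for molecule A. Each barrier comes from one starting conformer only. The second minimum of molecule A sits 1.5 kcal/mol above the first.

Now take molecule B through the same steps. At the outset C9 of molecule B stands on the side of O13, and at the finish H8 does. At the top C12-N8 of molecule B comes to 1.44 Å; it is 1.36 Å at the outset and 1.37 Å at the finish. How does the carbonyl oxygen travel relative to the groups on the nitrogen? The torsion O13-C12-N8-C9 of molecule B moves from about 5° through -79° at the top to about 175°. At the top the torsion O13-C12-N8-H8 of molecule B comes to 47°; it is about 180° at the outset and about 10° at the finish. Where do those groups stand at the saddle? At the top both groups on N8 of molecule B lean toward O13, one on each face of the carbonyl plane. Does the nitrogen keep its shape? The sum of the three bond angles at N8 of molecule B reads about 335° at the top, against 360° at the outset and 357° at the finish. And the carbonyl bond? At the outset C12-O13 of molecule B is 1.21 Å, at the top 1.20 Å, at the finish 1.21 Å. What else moves here? N8-C9 of molecule B turns as well on the way, and C12-C7 of molecule B turns as well on the way. How far does the first of these go? At the top the twist about N8-C9 (zero when flat) of molecule B comes to about 20°; it is about 10° at the outset and about 60° at the finish. What is the bill this time? You pay a 19.3 kcal/mol barrier for molecule B. The end of molecule B lies 1.7 kcal/mol above the start. Add to that a return barrier of molecule B of 17.6 kcal/mol.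

Now set the two side by side. Remember the fluorine and chlorine beside C7 and the hydrogens beside C3. The barrier of molecule B is 5.3 kcal/mol higher than that of molecule A. What stands behind these figures? The potential was trained to match ωB97M-V with def2-TZVPD. How wide was the search? One way over the top was computed per molecule, and others may exist.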